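`C/[CH:9]=[CH:2]/[CH:6]=[CH2:8].FC(F)C[CH:4]=[O:7]`

The question is what "the barrier" of this step amounts to, given that one saddle point can be quoted in several kinds of energy. The ring in which the bonds change holds six atoms, C9, C2, C6, C8, O7 and C4, and the reaction that builds it is `C/[CH:9]=[CH:2]/[CH:6]=[CH2:8].FC(F)C[CH:4]=[O:7]>>C[C@H:9]1[CH:2]=[CH:6][CH2:8][O:7][C@H:4]1CC(F)F`. These reacting atoms form that ring at an endo transition state. In the reactants, C9, C2, C6 and C8 are the four diene carbons, with a methyl group on C9, while C4 and O7 are the aldehyde carbon and oxygen, with a difluoroethyl group on C4.

The step drawn here, read from left to right, is a hetero-Diels-Alder reaction of a diene with a heterodienophile.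

Two bonds form, C9-C4 and C8-O7: C9-C4 forms, and C8-O7 closes the ring. C2-C6 rises to a double bond. C9-C2 drops to a single bond, C6-C8 drops to a single bond, and C4-O7 drops to a single bond.

How high does the saddle point stand above the separated molecules? How far does that figure move as each term of the energy is brought in, one kind at a time? And where does the step end?

The setting, unless another is named: electronic energy, ωB97M-V/def2-TZVP//B3LYP-D3(BJ)/def2-SVP, the gas phase, with a barrier measured from the separated molecules. For the bare electronic energy, the calculation finds a barrier of 25.3 kcal/mol at ωB97M-V/def2-TZVP//B3LYP-D3(BJ)/def2-SVP in the gas phase, in electronic energy, above the separated molecules.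

The first term to bring in is zero-point energy. Zero-point energy is the vibrational energy that a molecule retains in its lowest vibrational state. With this term, the step has a barrier of 27.9 kcal/mol at ωB97M-V/def2-TZVP//B3LYP-D3(BJ)/def2-SVP in the gas phase, in electronic energy with zero-point energy, above the separated molecules. In enthalpy the step shows a barrier of 26.8 kcal/mol at ωB97M-V/def2-TZVP//B3LYP-D3(BJ)/def2-SVP in the gas phase, in enthalpy, above the separated molecules.

Free energy is the next kind, and the harmonic treatment gives a barrier of 41.0 kcal/mol at ωB97M-V/def2-TZVP//B3LYP-D3(BJ)/def2-SVP in the gas phase, in free energy (harmonic, 1 atm), above the separated molecules. The low modes can also be treated after Grimme, and that version stands at a barrier of 41.9 kcal/mol at ωB97M-V/def2-TZVP//B3LYP-D3(BJ)/def2-SVP in the gas phase, in free energy (low modes after Grimme, 1 atm), above the separated molecules.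

The standard state is the last choice to go through. For the harmonic treatment, the figure comes to a barrier of 39.1 kcal/mol at ωB97M-V/def2-TZVP//B3LYP-D3(BJ)/def2-SVP in the gas phase, in free energy (harmonic, 1 M), above the separated molecules. For the Grimme treatment, the computed value is a barrier of 40.0 kcal/mol at ωB97M-V/def2-TZVP//B3LYP-D3(BJ)/def2-SVP in the gas phase, in free energy (low modes after Grimme, 1 M), above the separated molecules.

The step ends with a -20.1 kcal/mol reaction energy at ωB97M-V/def2-TZVP//B3LYP-D3(BJ)/def2-SVP in the gas phase, in electronic energy, between the minima at the two ends of the path. The geometry level gives a -18.2 kcal/mol reaction energy at B3LYP-D3(BJ)/def2-SVP in the gas phase, in electronic energy, between the minima at the two ends of the path.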